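Start with the ring in which the bonds change, the ring of six reacting atoms at the saddle point of `Br[C:1]([CH:6]=[CH2:8])=[CH2:3].Clc1ccccc1[CH:9]=[O:7]>>Clc1ccccc1[C@@H:9]1[CH2:3][C:1](Br)=[CH:6][CH2:8][O:7]1`. Walk round it and you meet C3, C1, C6, C8, O7 and C9. The saddle point is exo.

What do you have on the left? In `[CH2:8]=[CH:6][C:1](=[CH2:3])Br`, C1 carries the bromine and is double-bonded to C3, and C6 is double-bonded to C8. In `[O:7]=[CH:9]c1ccccc1Cl`, C9 is double-bonded to O7 and stands on a benzene ring, with a chlorine on the neighbouring ring carbon. Which bonds have to change? Two bonds form, C3-C9 and C8-O7. C9-O7 drops to a single bond. C3-C1 and C6-C8 drop to single bonds, and C1-C6 rises to a double bond. On the right you get `Clc1ccccc1[C@@H:9]1[CH2:3][C:1](Br)=[CH:6][CH2:8][O:7]1`, a six-membered ring holding O7, with the bromine still on C1.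

The step drawn here, read from left to right, is a hetero-Diels-Alder reaction of a diene with a heterodienophile.

Where was the geometry found? The saddle point and the minima on both sides were optimised at B3LYP-D3(BJ)/def2-SVP, and every other level in this case is a single point on those structures. Two questions are open. What does going to each other level do to the barrier? And what height does the barrier have at each level? Unless something else is named, barriers are counted from the separated molecules and given in electronic energy, in the gas phase, at B3LYP-D3(BJ)/def2-SVP.

Begin with the shifts, taking one functional after another and, within the first, one basis set after another. In electronic energy in the gas phase, the change from B3LYP-D3(BJ)/def2-SVP to B3LYP/6-31G(d)//B3LYP-D3(BJ)/def2-SVP raises the barrier, counted from the separated molecules, by 8.3 kcal/mol. Keep that functional and turn to its other basis set. In electronic energy in the gas phase, the change from B3LYP-D3(BJ)/def2-SVP to B3LYP/def2-SVP//B3LYP-D3(BJ)/def2-SVP raises the barrier, counted from the separated molecules, by 9.0 kcal/mol. Now change both names. For this pair, the calculation says that in electronic energy in the gas phase, the change from B3LYP-D3(BJ)/def2-SVP to M06-2X/def2-TZVP//B3LYP-D3(BJ)/def2-SVP raises the barrier, counted from the separated molecules, by 5.5 kcal/mol. One level remains. In electronic energy in the gas phase, the change from B3LYP-D3(BJ)/def2-SVP to PBE0-D3(BJ)/def2-TZVP//B3LYP-D3(BJ)/def2-SVP moves the barrier, counted from the separated molecules, by 0.5 kcal/mol: the two values count as about the same.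

And the barriers themselves? With the geometry's own level at the head and the others in the same order, one set of structures, the saddle point and the minima on both sides as optimised at B3LYP-D3(BJ)/def2-SVP, gives a barrier in electronic energy above the separated molecules in the gas phase of 18.6 kcal/mol at B3LYP-D3(BJ)/def2-SVP, 26.9 kcal/mol at B3LYP/6-31G(d), 27.6 kcal/mol at B3LYP/def2-SVP, 24.1 kcal/mol at M06-2X/def2-TZVP and 19.1 kcal/mol at PBE0-D3(BJ)/def2-TZVP.

You still have the two ends of the step to look at. Where does the product lie relative to the separate reactants at each level? The geometry's own level has a reaction energy of -26.4 kcal/mol at B3LYP-D3(BJ)/def2-SVP in the gas phase, in electronic energy, between the separate, relaxed molecules of the two sides. Going on in the same order, the calculation arrives at a reaction energy of -19.4 kcal/mol at B3LYP/6-31G(d)//B3LYP-D3(BJ)/def2-SVP in the gas phase, in electronic energy, between the separate, relaxed molecules of the two sides, and next at a reaction energy of -19.5 kcal/mol at B3LYP/def2-SVP//B3LYP-D3(BJ)/def2-SVP in the gas phase, in electronic energy, between the separate, relaxed molecules of the two sides. Then comes a reaction energy of -27.9 kcal/mol at M06-2X/def2-TZVP//B3LYP-D3(BJ)/def2-SVP in the gas phase, in electronic energy, between the separate, relaxed molecules of the two sides. The last entry is a reaction energy of -30.3 kcal/mol at PBE0-D3(BJ)/def2-TZVP//B3LYP-D3(BJ)/def2-SVP in the gas phase, in electronic energy, between the separate, relaxed molecules of the two sides.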